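Start with what sits where. The ring of `COC(=O)[C:7]1=[C:2](C(=O)OC)[CH2:4][C:1](=[O:9])[CH2:5]1` has five atoms. C1 is the ketone carbon, with O9 on it as the carbonyl oxygen, and it carries no other group, only its two ring neighbours C4 and C5. Those two are plain methylene carbons. C4 is joined to C2 and C5 is joined to C7. C2 and C7 share the ring double bond, and each of them carries one ester group. Nothing on either ester group is drawn as changing.

The whole change is drawn as `COC(=O)[C:7]1=[C:2](C(=O)OC)[CH2:4][C:1](=[O:9])[CH2:5]1>>COC(=O)[C:7]([C:2](C(=O)OC)=[CH2:4])=[CH2:5].[C-:1]#[O+:9]`.

As drawn, from left to right, this step is a cheletropic loss of carbon monoxide from a cyclic ketone to a diene.

Reading the drawing, C4-C1 breaks and C5-C1 breaks. C1 leaves with O9 as `[C-:1]#[O+:9]`, and C1-O9 rises to a triple bond. What stays behind is the diene `[CH2:4]=[C:2]([C:7](=[CH2:5])C(=O)OC)C(=O)OC`, which still has both ester groups on C2 and C7. In that diene C4-C2 rises to a double bond, C7-C5 rises to a double bond, and C2-C7 drops to a single bond. The methylene carbons C4 and C5 are now the two ends of the diene.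

What can be guessed from this much? The forecaster reasoned that the ring was symmetric, with one ester group on each alkene carbon and two equivalent methylene carbons. It concluded that neither breaking bond should run ahead of the other. The two bonds were expected to lengthen in step. The forecaster thought the ester groups should help to a degree, because they would be conjugated with the new double bonds. It argued that they could not remove the cost of breaking two carbon-carbon bonds in one event, and that the forming double bonds and carbon monoxide would repay that cost only in part. It guessed a figure for the barrier from that cost. The forecaster judged that bonds lost and bonds gained would come close to balancing, and it expected the transition state to sit near the middle of the path. It also expected one saddle on the path, with no intermediate and no second event behind it.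

Now to the calculated path. Barriers are counted from the minimum at the reactant end of the path; unless something else is named they are given in electronic energy, in the gas phase, at B3LYP-D3(BJ)/def2-SVP. The charges are IAO charges and the bond orders are of Wiberg's kind, in the IAO basis.

C4-C1 and C5-C1 are what hold the ketone carbon in the ring, and those are the two bonds to watch on the way up. 25% into the stretch of the path in which the bonds change, the electronic energy at B3LYP-D3(BJ)/def2-SVP in the gas phase stands at 36.0 kcal/mol above the minimum at the reactant end of the path; C4-C1 is 1.86 Å long (bond order 0.73), C5-C1 is 1.77 Å long (0.79).

How high is the top of the climb? The calculation puts it at a barrier of 52.9 kcal/mol in electronic energy above the minimum at the reactant end of the path at B3LYP-D3(BJ)/def2-SVP in the gas phase. The second level comes to a barrier of 54.6 kcal/mol in electronic energy above the minimum at the reactant end of the path at ωB97M-V/def2-TZVP//B3LYP-D3(BJ)/def2-SVP in the gas phase. On the height itself, the blind forecast of 46.0 kcal/mol for the barrier in electronic energy above the minimum at the reactant end of the path at B3LYP-D3(BJ)/def2-SVP in the gas phase lies 6.9 kcal/mol under the calculated value.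

Where on the path does that top stand? The transition state lies at 53% of the stretch of the path in which the bonds change. The blind forecast that the transition state would be central holds: judged by how far the bond changes have come, the transition state is central.

What about the two bonds at C1 on their way through this region? C4-C1 is half changed at 45% of the stretch of the path in which the bonds change, and C5-C1 is half changed at 48% of that stretch. C4-C1 and C5-C1 are about equally far along at the transition state. Turning to the sequence, the blind forecast that the two bonds would change together along the path is left without a verdict here.

For the shape of the whole profile, the forecast that the path would run in one stage holds: the path runs in one stage.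

Past the top, the same two bonds are worth one more look, now at the far edge of the stretch in which they change. 99% into the stretch of the path in which the bonds change, the electronic energy at B3LYP-D3(BJ)/def2-SVP in the gas phase stands at 38.3 kcal/mol above the minimum at the reactant end of the path; C4-C1 is 2.71 Å long (bond order 0.05), C5-C1 is 2.66 Å long (0.06).

At 99% of that stretch the path is not yet at its end: the energy there lies 11.5 kcal/mol above the minimum at the product end of the path.

The calculation gives a reaction energy in electronic energy between the minima at the two ends of the path at B3LYP-D3(BJ)/def2-SVP in the gas phase that comes to 26.8 kcal/mol. At this level, the step lies further uphill than the near balance of bonds lost and gained that the forecaster expected. B3LYP-D3(BJ)/def2-SVP puts this step's reaction energy too high: on the same geometries ωB97M-V/def2-TZVP gives +22.2 kcal/mol.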